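The bonds to be made and broken are read off the labelled reaction `C[C:9](=[O:8])[CH:10]=[C:1]=[O:4].Br[C:5]#[CH:6]>>C[c:9]1[o:8][c:5](Br)[cH:6][c:1](=[O:4])[cH:10]1`. The step drawn here, read from left to right, is a [4+2] cycloaddition of an alpha-oxoketene with an alkyne to a 4H-pyran-4-one. The alpha-oxoketene is a chain of four carbons: a methyl group sits on C9, the ketone carbon that carries O8; C9 is joined to C10, which bears one hydrogen; C10 is doubly bonded to C1, and C1 is doubly bonded to O4. The atoms O8, C9, C10 and C1 make up the four-atom unit of the cycloaddition, with the double bonds O8-C9 and C10-C1 at its ends and the single bond C9-C10 between them. The alkyne supplies the two-atom unit: C5 bears bromine, C6 bears hydrogen, and a triple bond joins them. Two bonds form, each joining an end of the four-atom unit to an alkyne carbon: O8-C5 forms at the bromine-bearing carbon, and C1-C6 forms at the hydrogen-bearing carbon. No bond breaks as drawn. O8-C9 drops to a single bond, and C10-C1 drops to a single bond. C9-C10 rises to a double bond. C5-C6, a triple bond in the alkyne, is a double bond in the product. C1-O4 is drawn as a double bond on both sides of the reaction. What is new in the product is a six-membered ring with O8 as its one ring oxygen; bromine stands on C5 on one side of that oxygen, the methyl group on C9 on the other, and O4 stands on C1, the ring carbon opposite O8. Counted from the separated molecules; in this class two molecules meet at the saddle point; all at B3LYP-D3(BJ)/def2-SVP, geometries and harmonic frequencies too, as ideal gases at 298.15 K and 1 atm each. From electronic to Gibbs free energy a barrier adds three changes: zero-point energy, thermal enthalpy, and entropy times minus the temperature. 15.5 kcal/mol in electronic energy, 26.6 kcal/mol in free energy: a correction of +11.1 kcal/mol. Two molecules become one unit at the saddle point, so free motion turns into vibration: the entropy term alone comes to +11.1 kcal/mol. Over 239 counted reactions of the class: a median of +12.7 kcal/mol, +11.4 kcal/mol to +13.9 kcal/mol for four in five; here it lies under that range. Among these reactions a correction of +12.7 kcal/mol brought the electronic barrier to the one in free energy, within a margin of 1.3 kcal/mol, in at least four cases in five. Here: 28.2 kcal/mol by the sum, 26.6 kcal/mol by the calculation: 1.6 kcal/mol apart, outside the margin. On the same geometries the more reliable ωB97M-V/def2-TZVP gives this step an electronic barrier of 23.6 kcal/mol.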